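At the reactant end of the path, before any bond has started to change, two molecules stand unjoined. The reaction as drawn is `Br[C:4]#[N+:9][O-:5].c1coc([CH:6]=[S:2])n1>>Br[C:4]1=[N:9][O:5][C@@H:6](c2ncco2)[S:2]1`. The step drawn here, read from left to right, is a 1,3-dipolar cycloaddition of a nitrile oxide to a thiocarbonyl group.

The nitrile oxide is a chain of four heavy atoms: a bromine atom on C4, C4 joined to N9 by a triple bond, and N9 joined to O5 by a single bond. Formal charges sit on two atoms of this chain, plus on N9 and minus on O5. C4 carries no hydrogen, and bromine is its one substituent. The other molecule is a thioaldehyde: S2 is doubly bonded to C6, and C6 carries one hydrogen and an oxazole ring. That ring has five members, among them one oxygen and one nitrogen, and C6 is attached to the ring carbon that stands between these two heteroatoms. At the reacting atoms, then, the step bears a bromine atom directly on C4, and a hydrogen and the oxazole ring directly on C6. N9, O5 and S2 carry no substituent.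

C4 and O5 are the two ends of the three-atom unit C4, N9, O5, and S2 and C6 are the two atoms of the thiocarbonyl group. Two bonds form in this step. C4-S2 joins the carbon that bears bromine to the sulfur, and O5-C6 joins the oxygen of the nitrile oxide to the carbon that bears the oxazole ring. C4-N9, drawn as a triple bond in the reactant, drops to a double bond in the product, and S2-C6 drops to a single bond. O5-N9 is drawn as a single bond on both sides.

The product is a five-membered ring made of C4, N9, O5, C6 and S2, and it carries no formal charges. The bromine atom stays on C4, which is now doubly bonded to N9 and singly bonded to S2. The hydrogen and the oxazole ring stay on C6, which now also holds O5 and S2, four different groups, and is drawn as a stereocentre with one defined configuration. No bond of the oxazole ring changes. Between the two ends of the path lies the saddle point, where the reacting atoms form a ring of five atoms.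

How far a bond has come means the share that it has made of its change in Wiberg bond order between the path's two ends; energies are electronic, at B3LYP-D3(BJ)/def2-SVP, in the gas phase, counted from the complex of the two partners. 4.6 kcal/mol up to the saddle point, -32.7 kcal/mol from end to end of the path. The saddle point in numbers: C4-S2 2.44 Å (bond order 0.27) and O5-C6 2.53 Å (bond order 0.15). The 64 steps of its class, computed alike, have a median of 23% for how far the two forming bonds have come at the saddle point, and eight of ten lie between 18% and 24%; here it is 20% on the mean: this step lies inside that span. Halved at the median of their reaction energies, -35.4 kcal/mol, these steps show a median of 20% at the saddle points of the more downhill half and of 24% in the other half: in this class the bonds have come less far at the saddle points of the more downhill steps; this step is of the less downhill half. Over 154 classes computed alike the classes' saddle points lie at a median of 26% in the most downhill third of the classes, by their median reaction energies (-108.0 kcal/mol to -35.0 kcal/mol), of 39% in the middle third and of 51% in the third at the uphill end (-10.0 kcal/mol to +38.3 kcal/mol); this step's class, at -35.4 kcal/mol, stands in the first third; for related steps textbooks know this direction, the more downhill the earlier the saddle point, as the Hammond postulate. Eight of ten or more of the steps of this step's class keep within 5 points of its median; allow for as much on a next step of the class; less far the more downhill that next step is. For steps of this kind the more reliable ωB97M-V/def2-TZVP puts the reaction energy about 10 kcal/mol lower than B3LYP-D3(BJ)/def2-SVP does, which would make it about -43 kcal/mol for this step. At ωB97M-V/def2-TZVP the median reaction energy for this step's class would be about -45 kcal/mol in place of -35.4 kcal/mol.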